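`c1ccc(C[C@H:5]([O:1][CH:2]=[CH2:9])[CH:8]=[CH2:7])cc1`

I start with the bonds. One bond has to form: C9-C7. One bond has to break: O1-C5. I write the reactant with its labels, `c1ccc(C[C@H:5]([O:1][CH:2]=[CH2:9])[CH:8]=[CH2:7])cc1`, and the product beside it, `c1ccc(C/[CH:5]=[CH:8]/[CH2:7][CH2:9][CH:2]=[O:1])cc1`.

I trace the chain in the reactant. C9 is a methylene end, doubly bonded to C2. C2 is bonded to O1. O1 is bonded to C5, the carbon that also carries the benzyl group. C5 is bonded to C8, and C8 is doubly bonded to the other methylene end, C7. That makes six atoms in a row, with C9 and C7 at the two ends.

Now the product. C9-C7 is a new bond. O1-C5 is lost. C2-O1 rises to a double bond, and O1 ends as an aldehyde oxygen. C5-C8 rises to a double bond. C9-C2 drops to a single bond. C8-C7 drops to a single bond. The phenyl ring is the same on both sides of the arrow. At the transition state the reacting atoms form a ring of six atoms, and its shape is a chair.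

What do I still need to know? Do the bond that forms and the bond that breaks change together, or one after the other? Where on the path does the transition state lie? How high is the barrier?

I settle my conventions, then I walk. For the energies, the level is B3LYP-D3(BJ)/def2-SVP in the gas phase and the energies are given in electronic energy, unless something else is named; a barrier is counted from the minimum at the reactant end of the path. For the bonds, the bond orders are of Wiberg's kind, in the IAO basis.

I walk from the reactant end. At my first stop I look at two things: the gap between the two methylene ends, and the link from the oxygen to the benzyl-bearing carbon. 27% into the stretch of the path in which the bonds change, the electronic energy at B3LYP-D3(BJ)/def2-SVP in the gas phase stands at 21.2 kcal/mol above the minimum at the reactant end of the path; C9-C7 is 2.57 Å long (bond order 0.14), O1-C5 is 1.78 Å long (0.60).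

Where is the top? In the calculation, the transition state lies at 41% of the stretch of the path in which the bonds change.

How high is it? The optimised saddle point has a barrier in electronic energy above the minimum at the reactant end of the path at B3LYP-D3(BJ)/def2-SVP in the gas phase that comes to 23.3 kcal/mol. A single point on the same geometry yields a barrier in electronic energy above the minimum at the reactant end of the path at ωB97M-V/def2-TZVP//B3LYP-D3(BJ)/def2-SVP in the gas phase that comes to 29.6 kcal/mol.

I move on toward the product end and stop once more. I look at the same two distances, and at the energy that goes with them. 73% into the stretch of the path in which the bonds change, the electronic energy at B3LYP-D3(BJ)/def2-SVP in the gas phase stands at 12.6 kcal/mol above the minimum at the reactant end of the path; C9-C7 is 2.02 Å long (bond order 0.68), O1-C5 is 2.24 Å long (0.12).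

One question is left: the sequence of the two bond changes. For each bond I want the place on the path where its change reaches the midpoint. For the bond that breaks, O1-C5 is half changed at 37% of the stretch of the path in which the bonds change. For the bond that forms, C9-C7 is half changed at 58% of that stretch. As for the sequence, along the path C9-C7 lags behind O1-C5.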